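`Fc1cccc([N:8]=[N+:3]=[N-:4])c1.NC(=O)[CH:5]=[CH2:2]`

What changes in this reaction when the group on N8 is a 3-fluorophenyl group in place of a methyl group?

Begin with the bonds that have to be made and broken. N8-C2 forms and N4-C5 forms, and those are the two new bonds. C2-C5 drops to a single bond, and N8-N3 drops to a single bond. The two reactions, written with their labels, are `Fc1cccc([N:8]=[N+:3]=[N-:4])c1.NC(=O)[CH:5]=[CH2:2]>>NC(=O)[C@@H:5]1[N:4]=[N:3][N:8](c2cccc(F)c2)[CH2:2]1` and `C[N:8]=[N+:3]=[N-:4].NC(=O)[CH:5]=[CH2:2]>>C[N:8]1[N:3]=[N:4][C@H:5](C(N)=O)[CH2:2]1`. Count around the product ring and you meet N8, N3, N4, C5 and C2, five atoms. C5 carries the amide group, and C2 is the methylene end of the old double bond.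

The group that we change stands on N8, and N8 is itself a reacting atom, one end of a new bond. Everything else in the two reactions is identical. Three questions are open. How high is the barrier in each member? What happens at N8-C2, the bond that starts at the changed atom? And what happens at N4-C5, at the other end of the three nitrogens?

Let us take the energy to begin with, and one convention belongs here: unless something else is named, an energy here is an electronic energy at ωB97M-V/def2-TZVP on geometries from B3LYP-D3(BJ)/def2-SVP in the gas phase, and a barrier is counted from the separated molecules. From the methyl member to the 3-fluorophenyl member the barrier in electronic energy above the separated molecules at ωB97M-V/def2-TZVP//B3LYP-D3(BJ)/def2-SVP in the gas phase goes up by 2.0 kcal/mol, from 14.2 kcal/mol to 16.2 kcal/mol.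

Now look at each member's transition state. Start at the changed atom, with N8-C2. N8-C2 at the transition state of the methyl member, 2.05 Å, is shorter than that bond at the transition state of the 3-fluorophenyl member, 2.09 Å. Then move along to the other new bond, N4-C5. N4-C5 at the transition state of the 3-fluorophenyl member, 2.22 Å, is shorter than that bond at the transition state of the methyl member, 2.27 Å. Now keep to one member at a time and set its two new bonds against each other. N4-C5 at the transition state of the methyl member, 2.27 Å, is longer than N8-C2, 2.05 Å, and N4-C5 at the transition state of the 3-fluorophenyl member, 2.22 Å, is longer than N8-C2, 2.09 Å.

Lengths are one measure and bond orders are another: here bond orders are Wiberg bond orders in the IAO basis, at B3LYP-D3(BJ)/def2-SVP. How far have the two forming bonds come on average? The mean share of their change in bond order that the two forming bonds have made at the transition state of the methyl member, 35%, and that at the transition state of the 3-fluorophenyl member, 34%, are about the same. Inside the 3-fluorophenyl member, which of the two has come further? N8-C2 and N4-C5 are about equally far along at the transition state of the 3-fluorophenyl member. How evenly do the two bonds change in each member? The synchronicity at the transition state of the methyl member, 0.87, is smaller than that at the transition state of the 3-fluorophenyl member, 0.94. And where on the path does each saddle point stand? The transition state is early in both members. Where does the step end? The reaction energy in electronic energy between the separate, relaxed molecules of the two sides at ωB97M-V/def2-TZVP//B3LYP-D3(BJ)/def2-SVP in the gas phase for the methyl member, -33.7 kcal/mol, and that for the 3-fluorophenyl member, -33.3 kcal/mol, are about the same. Last, take the barrier once again at the level of the geometries: the barrier in electronic energy above the separated molecules at B3LYP-D3(BJ)/def2-SVP in the gas phase for the methyl member, 9.0 kcal/mol, is lower than that for the 3-fluorophenyl member, 10.1 kcal/mol.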